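`C=CC[N+:6](=[CH2:5])[O-:3].C[Si](C)(C)[C:9]#[CH:2]`

Look at the ring of five reacting atoms at the saddle point of this step, C5, N6, O3, C2 and C9, in `C=CC[N+:6](=[CH2:5])[O-:3].C[Si](C)(C)[C:9]#[CH:2]>>C=CC[N:6]1[CH2:5][C:9]([Si](C)(C)C)=[CH:2][O:3]1`. As drawn, from left to right, this step is a 1,3-dipolar cycloaddition of a nitrone to an alkyne. What do the drawn structures ask of these atoms? Two bonds form, C5-C9 and O3-C2. The C5-N6 bond drops to a single bond, and the C9-C2 triple bond is drawn as a double bond in the product. C9 carries the trimethylsilyl group and C2 carries a hydrogen.

Where was the saddle point found? It was optimised at B3LYP-D3(BJ)/def2-SVP in the gas phase, and so were the minima on both sides. Every other level you meet today is a single point on those geometries. Now the open questions. How high is the barrier, how large is the reaction energy, and how far do these numbers differ from level to level?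

Unless something else is named, barriers are counted from the separated molecules and given in electronic energy, in the gas phase, at B3LYP-D3(BJ)/def2-SVP. For the geometry's own level, the calculation gives a 5.1 kcal/mol barrier above the separated molecules, in electronic energy at B3LYP-D3(BJ)/def2-SVP in the gas phase. Across the whole step you have a reaction energy of -47.3 kcal/mol between the separate, relaxed molecules of the two sides, in electronic energy at B3LYP-D3(BJ)/def2-SVP in the gas phase.

Now the single points, one functional after another, and within each functional one basis set after another. What does B3LYP/6-31G(d) say? You find a 13.1 kcal/mol barrier above the separated molecules, in electronic energy at B3LYP/6-31G(d)//B3LYP-D3(BJ)/def2-SVP in the gas phase. The step as a whole comes out with a reaction energy of -40.5 kcal/mol between the separate, relaxed molecules of the two sides, in electronic energy at B3LYP/6-31G(d)//B3LYP-D3(BJ)/def2-SVP in the gas phase. In electronic energy in the gas phase, the change from B3LYP-D3(BJ)/def2-SVP to B3LYP/6-31G(d)//B3LYP-D3(BJ)/def2-SVP raises the barrier, counted from the separated molecules, by 8.0 kcal/mol.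

Next, M06-2X/6-311+G(d,p). This single point has a 9.3 kcal/mol barrier above the separated molecules, in electronic energy at M06-2X/6-311+G(d,p)//B3LYP-D3(BJ)/def2-SVP in the gas phase. For the two sides of the step, you read a reaction energy of -46.2 kcal/mol between the separate, relaxed molecules of the two sides, in electronic energy at M06-2X/6-311+G(d,p)//B3LYP-D3(BJ)/def2-SVP in the gas phase. In electronic energy in the gas phase, the change from B3LYP-D3(BJ)/def2-SVP to M06-2X/6-311+G(d,p)//B3LYP-D3(BJ)/def2-SVP raises the barrier, counted from the separated molecules, by 4.2 kcal/mol.

Same functional, other basis set: what about M06-2X/def2-TZVP? The calculation now has a 10.8 kcal/mol barrier above the separated molecules, in electronic energy at M06-2X/def2-TZVP//B3LYP-D3(BJ)/def2-SVP in the gas phase. Beside it stands a reaction energy of -44.8 kcal/mol between the separate, relaxed molecules of the two sides, in electronic energy at M06-2X/def2-TZVP//B3LYP-D3(BJ)/def2-SVP in the gas phase. In electronic energy in the gas phase, the change from B3LYP-D3(BJ)/def2-SVP to M06-2X/def2-TZVP//B3LYP-D3(BJ)/def2-SVP raises the barrier, counted from the separated molecules, by 5.7 kcal/mol.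

The remaining functional also comes with two basis sets, so take ωB97X-D/6-311+G(d,p) to begin with. Here you meet a 10.3 kcal/mol barrier above the separated molecules, in electronic energy at ωB97X-D/6-311+G(d,p)//B3LYP-D3(BJ)/def2-SVP in the gas phase. The step as a whole shows a reaction energy of -45.8 kcal/mol between the separate, relaxed molecules of the two sides, in electronic energy at ωB97X-D/6-311+G(d,p)//B3LYP-D3(BJ)/def2-SVP in the gas phase. In electronic energy in the gas phase, the change from B3LYP-D3(BJ)/def2-SVP to ωB97X-D/6-311+G(d,p)//B3LYP-D3(BJ)/def2-SVP raises the barrier, counted from the separated molecules, by 5.2 kcal/mol.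

And ωB97X-D/def2-SVP? This single point yields a 7.6 kcal/mol barrier above the separated molecules, in electronic energy at ωB97X-D/def2-SVP//B3LYP-D3(BJ)/def2-SVP in the gas phase. Its figure for the whole step is a reaction energy of -52.4 kcal/mol between the separate, relaxed molecules of the two sides, in electronic energy at ωB97X-D/def2-SVP//B3LYP-D3(BJ)/def2-SVP in the gas phase. In electronic energy in the gas phase, the change from B3LYP-D3(BJ)/def2-SVP to ωB97X-D/def2-SVP//B3LYP-D3(BJ)/def2-SVP raises the barrier, counted from the separated molecules, by 2.5 kcal/mol.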